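A: Here are the structures: `C(NC1CCN(CC1)Cc1ccccc1)c1cc[c:6](O)[cH:8][c:9]1O.[CH3:5]>>N(CC1=[C:9]([C@H:8]([C:6](C=C1)O)[CH3:5])O)C1CCN(CC1)Cc1ccccc1`. The forecaster thought that the methyl radical would attack C8 and leave a saturated ring carbon there.

B: The change drawn is an addition of a small carbon radical to a carbon of a six-membered aromatic ring. What is C8 bonded to?

A: As drawn, C8 is bonded to C6 and C9, and each of those two carbons bears a hydroxyl group. The forecaster reasoned that the unpaired electron would spread over C6, C9 and the ring carbon para to C8. It argued that the oxygen lone pairs should give modest stabilization at two of those three sites.

B: And what about the polarity of the methyl radical, or the long chain?

A: The forecaster judged that the electron-rich ring would give no large polar acceleration. It assumed that the remote aminomethyl chain should have little direct effect.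

B: How does all this become a barrier?

A: The forecaster reasoned that methyl addition to a simple arene would supply the electronic barrier to begin with, and that the hydroxyl groups should lower it slightly. It also reasoned that bringing two separate species together should cost much translational and rotational entropy, and that this cost should come on top.

B: What should the forming bond look like?

A: The forecaster reasoned that the strong new carbon-carbon bond should make the transition state early. It concluded that C8-C5 should remain long there.

B: What kind of calculation answers this?

A: The source of both energies and geometries is a neural network potential, OrbMol v2. The scale is gas-phase free energy (298 K, 1 atm, Grimme's treatment of low modes), from the isolated molecules.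

B: Start with the forming bond. What does the saddle point have?

A: The computed structure has C8-C5 of length 2.18 Å in the transition structure. The forecast of 2.30 Å for C8-C5 was 0.12 Å too long.

B: And the two ring bonds at C8?

A: The reactant has C6-C8 of length 1.39 Å in the path's first minimum and C9-C8 measuring 1.39 Å in the path's first minimum. The transition state has C6-C8 of length 1.41 Å in the transition structure and C9-C8 measuring 1.41 Å at the saddle point. The product has C8-C5 at 1.54 Å at the path's end, C6-C8 measuring 1.49 Å at the path's end and C9-C8 measuring 1.50 Å at the path's end.

B: Now the energies. How do the two sides compare?

A: The step has a -6.1 kcal/mol reaction energy, between the separate, relaxed molecules of the two sides.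

B: And how high is the climb?

A: The computation shows a 17.6 kcal/mol barrier. The blind forecast of 16.5 kcal/mol for the barrier was 1.1 kcal/mol too low. The path started from one initial conformer. The potential approximates ωB97M-V in def2-TZVPD. The energy of the separated reactants was raised by four tenths of a kcal/mol, a shift fitted to DFT on related steps.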